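`Fc1ccc([C@H:1]2[CH:2]=[CH:4][S:9]2)cc1>>Fc1ccc(/[CH:1]=[CH:2]/[CH:4]=[S:9])cc1`

`O=[N+]([O-])c1ccc([C@H:1]2[CH:2]=[CH:4][S:9]2)cc1>>O=[N+]([O-])c1ccc(/[CH:1]=[CH:2]/[CH:4]=[S:9])cc1`

The two reactions drawn here belong to one class: read from left to right, each is a four-electron ring opening of a 2H-thiete.

One thing differs between the two drawings: the 4-fluorophenyl member carries a fluorine at the para position of its benzene ring, and the 4-nitrophenyl member carries a nitro group at that position. Everything else is drawn alike. Each starting material is a four-membered ring of three carbons and one sulfur, with C1, C2, C4 and S9 in that order round the ring. C1 is the saturated ring carbon: it bears one hydrogen and the aryl group, and it is a stereocentre as drawn. C2 and C4 share the ring's double bond, and S9 links C4 to C1. In both members S9-C1 breaks, and the ring opens to a chain. C4-C2 drops to a single bond, C2-C1 rises to a double bond, and S9-C4 rises to a double bond. The aryl group stands directly on C1, an atom that gives up a bond. The fluorine or nitro group sits further off, on the benzene carbon opposite the one joined to C1. Each product is an open-chain unsaturated thioaldehyde, with the aryl ring at one end of the chain and sulfur at the other, and C1 is no longer a stereocentre.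

Electronic energy and the level B3LYP-D3(BJ)/def2-SVP apply to every barrier here; the energies in both media rest on the geometries optimised in the gas phase; no lower barrier is named where the two lie within 1.0 kcal/mol; a barrier means, for both members, the height above the reactant at its lowest located minimum.

For the 4-fluorophenyl member the barrier in the gas phase is 14.0 kcal/mol, for the 4-nitrophenyl member it is 16.3 kcal/mol; the gap is 2.3 kcal/mol, and the lower barrier is the 4-fluorophenyl member's.

In a conductor-like polarizable continuum model of acetonitrile the calculation gives 12.2 kcal/mol for the 4-fluorophenyl member and 15.3 kcal/mol for the 4-nitrophenyl member, a gap of 3.1 kcal/mol with the 4-fluorophenyl member as the lower.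

With the change of medium the 4-fluorophenyl member's barrier moves by -1.8 kcal/mol and the 4-nitrophenyl member's by -1.0 kcal/mol; taken as the 4-nitrophenyl member's barrier less the 4-fluorophenyl member's, the gap is +2.3 kcal/mol in the gas phase and +3.1 kcal/mol in the conductor-like model of acetonitrile, a move of 0.8 kcal/mol.

Over 114 counted pairs, made of 91 reactions of this class, the same change of medium moves a barrier by 1.2 kcal/mol in the median and a pair's gap by 0.4 kcal/mol, sizes without sign; eight of ten gaps move by 0.9 kcal/mol or less; counted over the 72 pairs whose gap is called in the gas phase: the same order in the conductor-like model of acetonitrile in 67, the other order in none, too close to call in 5; the count takes in this pair too.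

Should a further pair of this class come up, carry the gap over from the gas phase to the conductor-like model of acetonitrile unchanged and allow 0.9 kcal/mol, which covers eight cases of ten; a barrier by itself moves by 1.2 kcal/mol in the median, at least twice as far as a gap (0.4 kcal/mol); what is counted is what the change of medium does to a pair's gap, not the error of the continuum model.

This pair's own move of the gap, 0.8 kcal/mol, lies within the 0.9 kcal/mol that covers eight cases of ten; the pair's order holds: the 4-fluorophenyl member has the lower barrier in the gas phase and in the conductor-like model of acetonitrile.

How often such an estimate holds was counted on some computed cases of the class; for further cases it may hold less often.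

With the geometries unchanged, a better level, ωB97M-V/def2-TZVP, gives gas-phase barriers of 21.6 kcal/mol for the 4-fluorophenyl member and 24.0 kcal/mol for the 4-nitrophenyl member.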